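`O=[N+]([O-])/[CH:3]=[CH:7]/[CH2:2][SiH3:9]>>O=[N+]([O-])[C@H:3]([CH:7]=[CH2:2])[SiH3:9]`

`FC(F)(F)c1ccc(/[CH:3]=[CH:7]/[CH2:2][SiH3:9])cc1>>FC(F)(F)c1ccc([C@@H:3]([CH:7]=[CH2:2])[SiH3:9])cc1`

The two reactions drawn here belong to one class: read from left to right, each is a 1,3-silyl shift of an allylsilane.

Swap one group and one substrate becomes the other: the nitro member has a nitro group on C3, and the 4-(trifluoromethyl)phenyl member has a 4-(trifluoromethyl)phenyl ring there. The rest of the drawing is common to both. Each starting molecule is a three-carbon chain with a trans double bond between C3 and C7. C7 is joined to the methylene carbon C2, and C2 carries a silyl group, a silicon with three hydrogens, labelled Si9.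

The bond changes are the same in both reactions. Si9-C2 breaks and Si9-C3 forms, so the silyl group ends up at the opposite end of the chain. C7-C3 drops to a single bond and C2-C7 rises to a double bond. No hydrogen changes place.

The varied group stands directly on C3, an atom that gains a bond. In the nitro member, nitrogen is the atom bonded to C3. In the 4-(trifluoromethyl)phenyl member, a ring carbon is bonded to C3, with the trifluoromethyl group para to it.

Each product has a vinyl group with C2 as its methylene end. Its C3 is a stereocentre bearing the varied group, Si9, C7 and one hydrogen.

The barriers are given in electronic energy, in the gas phase; which barrier is the lower is said only for gaps over 1.0 kcal/mol; one set of geometries, from B3LYP-D3(BJ)/def2-SVP, serves both levels; either member's barrier starts from the reactant at its lowest located minimum.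

At B3LYP-D3(BJ)/def2-SVP one finds a barrier of 44.5 kcal/mol for the nitro member and of 47.5 kcal/mol for the 4-(trifluoromethyl)phenyl member, a gap of 3.0 kcal/mol with the nitro member as the lower.

At ωB97M-V/def2-TZVP the barrier is 43.5 kcal/mol for the nitro member and 46.8 kcal/mol for the 4-(trifluoromethyl)phenyl member, a gap of 3.3 kcal/mol with the nitro member as the lower.

With the change of level the nitro member's barrier moves by -1.0 kcal/mol and the 4-(trifluoromethyl)phenyl member's by -0.7 kcal/mol; with its sign, as the 4-(trifluoromethyl)phenyl member's barrier less the nitro member's, the gap reads +3.0 kcal/mol and then +3.3 kcal/mol: a move of 0.3 kcal/mol.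

Taking the counted pairs of the class together, 245 pairs of 186 reactions, the sizes of the moves have these medians: 0.8 kcal/mol for a barrier, 0.5 kcal/mol for a gap; for eight of ten gaps the move is 1.5 kcal/mol or less; 158 of the pairs have a gap that is called at B3LYP-D3(BJ)/def2-SVP: at ωB97M-V/def2-TZVP the order is kept in 135 of these, turned round in none and too close to call in 23; the count takes in this pair too.

For a further pair of this class, carry the gap over from B3LYP-D3(BJ)/def2-SVP to ωB97M-V/def2-TZVP unchanged and allow 1.5 kcal/mol, which covers eight cases of ten; against a gap's 0.5 kcal/mol, a barrier's own median move is 0.8 kcal/mol: more, but not twice as much; the 1.5 kcal/mol comes from the spread of the gaps' moves and says nothing of the error of either level.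

Here the gap moves by 0.3 kcal/mol, which is within the allowance of 1.5 kcal/mol; and the order stands: the lower barrier is the nitro member's at B3LYP-D3(BJ)/def2-SVP and at ωB97M-V/def2-TZVP.

How often such an estimate holds was counted on some computed cases of the class; for further cases it may hold less often.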